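`C[CH3:4].[H]/N=[CH:6]\[CH:8]=O`

Notes on which bonds get made and broken among C4, H4, C6 and C8 in this step: `C[CH3:4].[H]/N=[CH:6]\[CH:8]=O>>C[CH2:4][CH:8]=O.N=[CH2:6]`. In this step a carbon-carbon bond forms, a carbon-hydrogen bond forms, a carbon-carbon bond breaks and a carbon-hydrogen bond breaks; the steps of its class, steps that start from two molecules, taken from a public data set and computed anew, all share this pattern of bonds between the same elements. Of a structure only the changing bonds, and which of them have an atom in common, decide on membership; 10 non-hydrogen atoms is the largest member's size.

One molecule is ethane. C4 is one of its two carbons, and besides H4 it bears two other hydrogens and a methyl group. The other molecule is a two-carbon chain with an imine at one end and an aldehyde at the other. C6 bears a hydrogen and a double bond to a nitrogen, and that nitrogen carries a hydrogen of its own. C8 bears a hydrogen and a double bond to an oxygen. A single bond joins C6 to C8.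

On the ethane side, C4-H4 breaks. On the chain, C8-C6 breaks, which cuts the imine end from the aldehyde end. H4-C6 forms, and C4-C8 forms. At the saddle point the reacting atoms make a ring of four atoms, running C4, H4, C6, C8.

The products are propanal, where the new C4-C8 bond puts an ethyl group on the aldehyde carbon C8, and methanimine, where C6 now bears the former H4 alongside its original hydrogen.

Gas phase, electronic energies, barriers from the separated molecules; the geometries come from B3LYP-D3(BJ)/def2-SVP. At M06-2X/def2-TZVP this step's barrier is 76.7 kcal/mol, at ωB97M-V/def2-TZVP 78.5 kcal/mol: a move by +1.8 kcal/mol. The 86 steps of its class computed alike show +1.5 kcal/mol in the median for that change, eight of ten between +0.8 kcal/mol and +1.9 kcal/mol: this step lies inside that span. What carries over to a next step computed alike is the barrier at M06-2X/def2-TZVP plus the class's median, with an allowance of 0.7 kcal/mol, as an estimate of the barrier at ωB97M-V/def2-TZVP: in the class itself that held for eight of ten or more of the steps. Taken as it is, this step's barrier at M06-2X/def2-TZVP misses the one at ωB97M-V/def2-TZVP by 1.8 kcal/mol; once the median is added the distance is 0.3 kcal/mol (the sum: 78.2 kcal/mol): within the allowance. This step is one of the 86 steps counted.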